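`[H]/N=[C:5]([C:8](N)=O)\[C:1](N)=[CH:7]/C`

Question: what does exchanging the methyl group on C7 for an amino group do to the barrier of this carboxamide shift, and what does the transition state look like in each case?

Start with the structures. The methyl member is `[H]/N=[C:5]([C:8](N)=O)\[C:1](N)=[CH:7]/C`, the amino member `[H]/N=[C:5]([C:8](N)=O)\[C:1](N)=[CH:7]/N`. In both, C5 carries the imine nitrogen and the carboxamide carbon C8. C1 carries an amino group and links C5 to C7. C7 carries one hydrogen and the group that varies. The product of the methyl member is `C[CH:7]([C:8](N)=O)[C:1](N)=[C:5]=N`, that of the amino member `N=[C:5]=[C:1](N)[CH:7](N)[C:8](N)=O`. The bond C8-C7 forms and the bond C8-C5 breaks. The reacting atoms C8, C5, C1 and C7 make up a ring of four atoms at the transition state. The varied group therefore sits directly on an atom that receives a new bond, the carbon to which the carboxamide group migrates.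

What would one expect from this? The forecaster pictured the step as an internal acyl transfer in which C7 would act as the nucleophile toward C8. It reasoned that an amino group on C7 should push electron density onto that carbon (a mistake, since that group's lone pair enriches the far carbon of the double bond, C1), whereas a methyl group would donate only weakly. The forecaster also thought that the amino lone pair could steady any positive character arising on C7 as it becomes tetrahedral. As a counterweight, the forecaster argued that the amino group would also stabilise the reactant through conjugation that should be given up along the way. On balance the forecaster expected the amino member to have the lower barrier, by a moderate margin.

A word on conventions: what follows is electronic energy at ωB97M-V/def2-TZVP on geometries from B3LYP-D3(BJ)/def2-SVP in the gas phase wherever nothing else is named, with each barrier counted from the minimum at the reactant end of the path. The blind forecast that the amino member would have the lower barrier does not hold: the barrier in electronic energy above the minimum at the reactant end of the path at ωB97M-V/def2-TZVP//B3LYP-D3(BJ)/def2-SVP in the gas phase for the methyl member, 82.5 kcal/mol, is lower than that for the amino member, 88.4 kcal/mol. As for the size of the split, the blind forecast of 4.0 kcal/mol for the gap by which the amino member would lie below the other, both barriers taken in electronic energy above the minimum at the reactant end of the path at ωB97M-V/def2-TZVP//B3LYP-D3(BJ)/def2-SVP in the gas phase, came out 9.9 kcal/mol too large. Going from one member to the other, the barrier in electronic energy above the minimum at the reactant end of the path at ωB97M-V/def2-TZVP//B3LYP-D3(BJ)/def2-SVP in the gas phase of the amino member lies 5.9 kcal/mol above that of the methyl member.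

Now the transition states, with the note that the bond orders are of Wiberg's kind, in the IAO basis, at B3LYP-D3(BJ)/def2-SVP. The varied group stands on C7. The bond to ask about next is C8-C7, set against C8-C5. In the calculation, at the transition state of the methyl member, C8-C7 is further along than C8-C5. Side by side, the two members are about the same in the mean share of their change in bond order that the two forming and breaking bonds have made, the share of its change in bond order that C8-C7 has made, the share of its change in bond order that C8-C5 has made and the synchronicity, all at the transition state. On its place along the path, the transition state is central in both members.

Where does the step end? The reaction energy in electronic energy between the minima at the two ends of the path at ωB97M-V/def2-TZVP//B3LYP-D3(BJ)/def2-SVP in the gas phase for the amino member, 21.8 kcal/mol, is higher than that for the methyl member, 15.0 kcal/mol.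

Finally, the geometry's own level. There the methyl compound shows a barrier for the methyl member of 85.8 kcal/mol in electronic energy above the minimum at the reactant end of the path at B3LYP-D3(BJ)/def2-SVP in the gas phase. The amino compound has a barrier for the amino member of 94.7 kcal/mol in electronic energy above the minimum at the reactant end of the path at B3LYP-D3(BJ)/def2-SVP in the gas phase.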